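Here is the step on the board today: `[BH3-:5][NH3+:8].Fc1cc(F)cc([N:2]=[CH2:3])c1>>[BH2:5][NH2:8].Fc1cc(F)cc([NH:2][CH3:3])c1`. The forecaster pictured a single pass: H5 would leave B5 as a hydride for C3, and H8 would leave N8 as a proton for N2. As drawn, from left to right, this step is a transfer of two hydrogens from an amine borane to an imine. In this case, partner A is `[BH3-:5][NH3+:8]`, which bears B5, H8, N8 and H5, and partner B is `[CH2:3]=[N:2]c1cc(F)cc(F)c1`, which bears N2 and C3.

Now read the drawing with me. B5 carries H5 and is joined to N8, and N8 carries H8. In partner B, N2 and C3 are joined by a double bond. C3 is a methylene end, and N2 bears a ring with two fluorines. Which bonds have to change? H8-N2 and H5-C3 form, while H8-N8 and B5-H5 break.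

What could you say about the barrier from this alone? The forecaster reasoned that the two fluorines would pull electron density out of the ring. It reasoned that this would make the imine more electrophilic at carbon. The methylene end should also be easy for the hydride to reach. The forecaster judged that hydride delivery would be the more demanding component of the event. The forecaster expected the electron-poor imine to assist that delivery. The barrier should then stay under what a purely thermal hydride shift would need, without being trivial.

And the lengths? The forecaster reasoned that the boron-hydrogen bond should be the weaker and longer one. The forecaster expected its breaking to drive the event, so the hydride should be further along than the proton. H8 should still stand closer to N8 than to N2. The forecaster concluded that one transfer would be ahead and the other lagging. The transition state should then sit around the middle of the path.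

Let us turn to the calculation, and begin with how its energies are counted. Barriers are counted from the separated molecules; unless something else is named they are given in electronic energy with zero-point energy, in the gas phase, at ωB97M-V/def2-TZVP//B3LYP-D3(BJ)/def2-SVP. Between the two ends of the step, the calculation places a -35.2 kcal/mol reaction energy in electronic energy with zero-point energy between the separate, relaxed molecules of the two sides at ωB97M-V/def2-TZVP//B3LYP-D3(BJ)/def2-SVP in the gas phase. How high is the pass between them? A first answer is a barrier in electronic energy with zero-point energy above the separated molecules at B3LYP/6-31G(d)//B3LYP-D3(BJ)/def2-SVP in the gas phase that comes to 7.6 kcal/mol. Next comes a barrier in electronic energy with zero-point energy above the separated molecules at ωB97M-V/def2-TZVP//B3LYP-D3(BJ)/def2-SVP in the gas phase that comes to 6.8 kcal/mol. The blind forecast of 22.0 kcal/mol for the barrier in electronic energy with zero-point energy above the separated molecules at ωB97M-V/def2-TZVP//B3LYP-D3(BJ)/def2-SVP in the gas phase came out 15.2 kcal/mol too high.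

What happens once a continuum surrounds the molecules? Going from the gas phase to the SMD (solvation model based on density) continuum model of acetonitrile at B3LYP-D3(BJ)/def2-SVP, in electronic energy, raises the barrier, counted from the separated molecules, by 9.0 kcal/mol. Beside that, going from the gas phase to the SMD (solvation model based on density) continuum model of toluene at B3LYP-D3(BJ)/def2-SVP, in electronic energy, raises the barrier, counted from the separated molecules, by 4.3 kcal/mol.

Now the geometry, bond by bond. Look at H8-N8: the path opens with an H8-N8 distance of 1.04 Å at the reactant end of the path, and then the optimised structure of the saddle point has an H8-N8 distance of 1.15 Å at the transition state. The forecast of 1.15 Å for H8-N8 came out exactly right, which counts as a hit. Turn to B5-H5, where the path opens with a B5-H5 distance of 1.23 Å at the reactant end of the path and then shows a B5-H5 distance of 1.38 Å at the transition state. The forecast of 1.38 Å for B5-H5 came out exactly right, which counts as a hit. On the side of partner B, the saddle point has an H8-N2 distance of 1.49 Å and an H5-C3 distance of 1.40 Å. For comparison, you find an H8-N2 distance of 1.01 Å at the product end of the path and an H5-C3 distance of 1.11 Å.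

How far has each bond come by the saddle point? The bond orders are of Wiberg's kind, in the IAO basis and the charges are IAO charges, at B3LYP-D3(BJ)/def2-SVP. The bond order of H8-N2 at the transition state, 0.28, is smaller than that of H5-C3, 0.43, and the bond order of H8-N8 at the transition state, 0.62, is larger than that of B5-H5, 0.51. Charge moves between the partners as well: partner A has given up 0.25 e of charge at the transition state, and partner B has taken up 0.25 e of charge at the transition state. At boron you can compare B5 with a charge of -0.36 e at the reactant end of the path and B5 with a charge of -0.18 e at the transition state. N2 offers the same comparison, with N2 with a charge of -0.24 e at the reactant end of the path and N2 with a charge of -0.39 e at the transition state.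

Now put the bonds on one scale. H8-N8 has made 24% of its change in bond order, and H8-N2 has made 23% of its change in bond order. B5-H5 has made 48% of its change in bond order, and H5-C3 has made 45% of its change in bond order. The calculation also gives a synchronicity of 0.78 at the transition state. On average the four forming and breaking bonds stand at 35% of their change in bond order at the transition state. Where on the path does all this put the saddle point? The blind forecast that the transition state would be central does not hold: the transition state is early.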